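Begin with the drawing: `COC/[C:7](=[N:6]\C)[C:9](C)=[N+:4]=[N-:8]>>COC[c:7]1[n:6](C)[n:8][n:4][c:9]1C`. C7 carries a methoxymethyl group and a double bond to N6, and N6 carries a methyl group. C9, the neighbour of C7, carries a methyl group of its own and a double bond to N4. N4 bears the positive formal charge and N8, at the end of the chain, the negative one. The atoms N6, C7, C9, N4 and N8 form an open chain in the reactant and a five-membered ring in the product. N6-N8 is the new bond that closes it. As drawn, from left to right, this step is a ring closure of an alpha-diazoimine to a 1,2,3-triazole.

What has to be known beyond the drawn bonds? How high is the barrier of this step, what energy separates its two sides, and how far does each number differ from one level to another? None of these questions has an answer until a level is fixed. The saddle point and the minima on both sides were optimised at B3LYP-D3(BJ)/def2-SVP, and every other level here is a single point on those geometries. The level is B3LYP-D3(BJ)/def2-SVP in the gas phase and the energies are given in electronic energy, unless something else is named; a barrier is counted from the reactant at its lowest located minimum.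

So how high is the barrier? The starting figure is a 7.2 kcal/mol barrier in electronic energy above the reactant at its lowest located minimum at B3LYP-D3(BJ)/def2-SVP in the gas phase. A first single point brings a 7.4 kcal/mol barrier in electronic energy above the reactant at its lowest located minimum at B3LYP/6-31G(d)//B3LYP-D3(BJ)/def2-SVP in the gas phase. A second one yields an 8.1 kcal/mol barrier in electronic energy above the reactant at its lowest located minimum at B3LYP-D3(BJ)/def2-TZVP//B3LYP-D3(BJ)/def2-SVP in the gas phase. The third comes out at an 11.2 kcal/mol barrier in electronic energy above the reactant at its lowest located minimum at M06-2X/def2-TZVP//B3LYP-D3(BJ)/def2-SVP in the gas phase. The last single point returns a 7.6 kcal/mol barrier in electronic energy above the reactant at its lowest located minimum at ωB97X-D/def2-SVP//B3LYP-D3(BJ)/def2-SVP in the gas phase.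

Now the other end of the step, where the same question applies. The starting figure here is a reaction energy of -28.2 kcal/mol in electronic energy between the separate, relaxed molecules of the two sides at B3LYP-D3(BJ)/def2-SVP in the gas phase. The first single point brings a reaction energy of -28.8 kcal/mol in electronic energy between the separate, relaxed molecules of the two sides at B3LYP/6-31G(d)//B3LYP-D3(BJ)/def2-SVP in the gas phase. The second yields a reaction energy of -26.1 kcal/mol in electronic energy between the separate, relaxed molecules of the two sides at B3LYP-D3(BJ)/def2-TZVP//B3LYP-D3(BJ)/def2-SVP in the gas phase. The third comes to a reaction energy of -30.1 kcal/mol in electronic energy between the separate, relaxed molecules of the two sides at M06-2X/def2-TZVP//B3LYP-D3(BJ)/def2-SVP in the gas phase. The last returns a reaction energy of -34.9 kcal/mol in electronic energy between the separate, relaxed molecules of the two sides at ωB97X-D/def2-SVP//B3LYP-D3(BJ)/def2-SVP in the gas phase.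

A sceptic still wants each barrier measured against the level of the geometry, in the same order. To start, set against B3LYP-D3(BJ)/def2-SVP, B3LYP/6-31G(d)//B3LYP-D3(BJ)/def2-SVP moves the barrier, counted from the reactant at its lowest located minimum, by 0.2 kcal/mol, which counts as about the same, both in electronic energy in the gas phase. Next, set against B3LYP-D3(BJ)/def2-SVP, B3LYP-D3(BJ)/def2-TZVP//B3LYP-D3(BJ)/def2-SVP moves the barrier, counted from the reactant at its lowest located minimum, by 0.9 kcal/mol, which counts as about the same, both in electronic energy in the gas phase. Then, set against B3LYP-D3(BJ)/def2-SVP, M06-2X/def2-TZVP//B3LYP-D3(BJ)/def2-SVP raises the barrier, counted from the reactant at its lowest located minimum, by 4.0 kcal/mol, both in electronic energy in the gas phase. Finally, set against B3LYP-D3(BJ)/def2-SVP, ωB97X-D/def2-SVP//B3LYP-D3(BJ)/def2-SVP moves the barrier, counted from the reactant at its lowest located minimum, by 0.4 kcal/mol, which counts as about the same, both in electronic energy in the gas phase.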